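The groups around the reacting atoms can be read from the labelled equation `O=[C:9]([CH:4]=[N+:6]=[N-:1])[CH2:5]c1ccccn1>>[N:1]#[N:6].O=[C:9]=[CH:4][CH2:5]c1ccccn1`: a carbonyl carbon, C9, carries the oxygen and has two carbon neighbours, the diazo carbon C4 and the methylene carbon C5. The step drawn here, read from left to right, is a Wolff rearrangement. The reactant `[N-:1]=[N+:6]=[CH:4][C:9](=O)[CH2:5]c1ccccn1` is a diazo ketone. C4 bears one hydrogen and is drawn with a double bond to N6; N6 has a formal positive charge and a double bond to the terminal N1, which has a formal negative charge. C5 bears two hydrogens and links C9 to a six-membered pyridine ring, attached at the ring carbon next to the ring nitrogen. The ring nitrogen stands apart from the reacting atoms, and the ring is the same on both sides of the equation. The oxygen stays on C9 through the whole equation. Five bonds change in the step. C4-N6 breaks, and the two nitrogen atoms leave as `[N:1]#[N:6]`; N6-N1 rises to a triple bond, and the formal charges of the reactant are gone from both product molecules. C5-C9 breaks and C5-C4 forms, so the methylene carbon, with the pyridine ring on it, changes its point of attachment from C9 to the neighbouring C4. C9-C4 rises to a double bond. The second product, `O=[C:9]=[CH:4][CH2:5]c1ccccn1`, is a ketene: C9 bears the oxygen and a double bond to C4, and C4 bears its hydrogen and the methylene carbon. Counted from the reactant at its lowest located minimum: electronic energies, gas phase, geometries from B3LYP-D3(BJ)/def2-SVP throughout. -10.4 kcal/mol: by so much this step's barrier moves from B3LYP-D3(BJ)/def2-SVP, 44.1 kcal/mol, to ωB97M-V/def2-TZVP, 33.7 kcal/mol. Its class, 97 steps computed alike, has a median of -10.2 kcal/mol for that change, with eight of ten from -11.1 kcal/mol to -8.2 kcal/mol: this step lies inside that span. Add the class's median to a barrier at B3LYP-D3(BJ)/def2-SVP: in eight of ten or more of these steps the sum lay within 2.0 kcal/mol of the barrier at ωB97M-V/def2-TZVP; on a next step of the class allow for as much. Held against this step: the sum, 33.9 kcal/mol, lies 0.2 kcal/mol from the barrier at ωB97M-V/def2-TZVP, 33.7 kcal/mol: inside the allowance.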